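The forecaster could see the drawing, the list of bonds that change and the level and medium of the calculation, and it had no energy, distance or bond order from that calculation to work with. The drawing is this: `C[C@:9]1(c2ccc([N+](=O)[O-])cc2)[CH:1]=[CH:4][CH2:7][S:8]1(=O)=O>>C/[C:9](c1ccc([N+](=O)[O-])cc1)=[CH:1]\[CH:4]=[CH2:7].O=[S:8]=O`. The step drawn here, read from left to right, is a cheletropic loss of sulfur dioxide from a 3-sulfolene to a diene.

A synthetic chemist reads the left side quickly. The starting molecule is a five-membered ring holding one sulfur atom, and that sulfur carries two oxygens. S8 is bonded to C9 and to C7. C9 is a quaternary stereocentre bearing a methyl group and a para-nitrophenyl group, while C7 is a plain methylene. C1 and C4 are the two alkene carbons of the ring. Two bonds break, C9-S8 and C7-S8, and the sulfur leaves with both of its oxygens. As drawn, C9-C1 rises to a double bond, C4-C7 rises to a double bond, and C1-C4 drops to a single bond, so the open chain on the right is a diene.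

The forecaster reasoned that substitution at C9 should weaken C9-S8. The aryl ring and the methyl group were expected to stabilise the radical or allylic character developing at C9. The forecaster thought the nitro group would spread incipient charge or spin at that position, which should loosen the bond further. The forecaster concluded that C9-S8 would stretch noticeably further than C7-S8 at the transition state. The two lengths were guessed from an ordinary stretch of a carbon-sulfur bond in such a step, with that difference laid on top. The barrier should sit somewhat below that of the unsubstituted ring, because the substituents should loosen C9-S8. The forecaster judged that the bonds would be stretched at the transition state while the conjugation of the diene would be incomplete, and it concluded that the transition state would be central.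

Now to the calculation. Energies are given in electronic energy at ωB97M-V/def2-TZVP//B3LYP-D3(BJ)/def2-SVP in the gas phase, unless something else is named, and a barrier is counted from the reactant at its lowest located minimum. For this loss of the sulfur unit the calculation gives a barrier in electronic energy above the reactant at its lowest located minimum at ωB97M-V/def2-TZVP//B3LYP-D3(BJ)/def2-SVP in the gas phase that comes to 32.6 kcal/mol. The blind forecast of 28.0 kcal/mol for the barrier in electronic energy above the reactant at its lowest located minimum at ωB97M-V/def2-TZVP//B3LYP-D3(BJ)/def2-SVP in the gas phase came out 4.6 kcal/mol too low. The same step carries a reaction energy of 13.6 kcal/mol in electronic energy between the separate, relaxed molecules of the two sides at ωB97M-V/def2-TZVP//B3LYP-D3(BJ)/def2-SVP in the gas phase. The path runs in one stage.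

Take the bond to the substituted carbon. The optimised structures run from C9-S8 at 1.92 Å at the reactant end of the path to C9-S8 at 2.44 Å at the transition state. The forecast of 2.45 Å for C9-S8 came out 0.01 Å too long, which counts as a hit.

Now the bond to the methylene carbon. Here the computed path runs from C7-S8 at 1.84 Å at the reactant end of the path to C7-S8 at 2.29 Å at the transition state. The forecast of 2.25 Å for C7-S8 came out 0.04 Å too short, which counts as a hit.

Lengths tell a chemist only part of what is going on in the bonding. By bond order is meant the Wiberg bond order in the IAO basis, by charge the IAO charge, at B3LYP-D3(BJ)/def2-SVP. The two bonds to sulfur retain a bond order of 0.26 for C9-S8 at the transition state and a bond order of 0.35 for C7-S8. Along the carbon chain the values are a bond order of 1.30 for C9-C1, a bond order of 1.36 for C4-C7 and a bond order of 1.52 for C1-C4. On the departing sulfur the calculation has 1.87 e on S8 at the reactant end of the path and 1.48 e on S8 at the transition state. The methylene carbon carries -0.44 e on C7 at the reactant end of the path and -0.33 e on C7 at the transition state.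

How far have the two bonds to sulfur come? C9-S8 stands at 64% of its change in bond order, and C7-S8 stands at 53% of its change in bond order. The two breaking bonds have made 58% of their change in bond order on average. The blind forecast that the transition state would be central holds: the saddle point is central.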